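The methoxymethyl member: `COC[C@H:6]1[CH2:3][C@H:5]2[CH:10]=[CH:2][C@@H:4]1[CH:11]=[CH:7]2>>COC[CH:6]=[CH2:3].[cH:5]1[cH:10][cH:2][cH:4][cH:11][cH:7]1`

The cyanomethyl member: `N#CC[C@@H:6]1[CH2:3][C@H:5]2[CH:10]=[CH:2][C@@H:4]1[CH:11]=[CH:7]2>>N#CC[CH:6]=[CH2:3].[cH:5]1[cH:10][cH:2][cH:4][cH:11][cH:7]1`

Read from left to right, both reactions drawn here are of one class: each is a retro-Diels-Alder loss of an alkene from a bicyclooctadiene to an arene.

Same in both members: the skeleton. Each reactant is a six-membered ring holding two carbon-carbon double bonds, with a saturated two-carbon bridge across opposite corners of the ring. Going round the ring by label: C5, C10, C2, C4, C11, C7, with C10-C2 and C11-C7 drawn double. C5 and C4 are the bridgeheads. The bridge is C3, a methylene bonded to C5, and C6, bonded to C4 and to C3.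

Bond changes, same for both members: C5-C3 and C4-C6 break, which cuts the bridge out of the ring, and no new bond between two separate atoms forms. C6-C3 rises to a double bond. The six ring atoms leave as benzene. The other product is an alkene made of C6 and C3, with the group still on C6.

The one thing changed is that group on C6, methoxymethyl in one member and cyanomethyl in the other. Note where it sits: directly on C6, an atom that loses a bond. A methylene links C6 to the methoxy oxygen or to the cyano carbon.

A gap is called only where it is larger than 1.0 kcal/mol; a barrier means, for both members, the height above the reactant at its lowest located minimum; the geometries come from B3LYP-D3(BJ)/def2-SVP for both kinds of energy, the harmonic frequencies from the same level; all barriers here come from one level, B3LYP-D3(BJ)/def2-SVP, in the gas phase; for the free energies every molecule counts as an ideal gas at 1 atm and 298.15 K.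

The methoxymethyl member comes to a barrier of 30.0 kcal/mol in electronic energy, the cyanomethyl member to one of 28.6 kcal/mol; the cyanomethyl member's is the lower by 1.4 kcal/mol.

In free energy the calculation gives 27.4 kcal/mol for the methoxymethyl member and 25.7 kcal/mol for the cyanomethyl member: the cyanomethyl member has the lower barrier, by 1.7 kcal/mol.

The barriers move by -2.6 kcal/mol for the methoxymethyl member and by -2.9 kcal/mol for the cyanomethyl member between electronic energy and free energy; the gap between the two, counted as the cyanomethyl member's barrier less the methoxymethyl member's, changes from -1.4 kcal/mol to -1.7 kcal/mol, by 0.3 kcal/mol.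

Among 130 counted pairs that 110 reactions of the class form, the median size of a barrier's move is 2.9 kcal/mol, that of a gap's move 0.2 kcal/mol; 0.6 kcal/mol or less is the move of eight gaps in ten; 61 of the pairs have a gap that is called in electronic energy: in free energy the order is kept in 60 of these, turned round in none and too close to call in 1; the class's count takes in this pair too.

For a further pair of this class, the estimate of the gap in free energy is the gap in electronic energy, to within 0.6 kcal/mol in eight cases of ten; against a gap's 0.2 kcal/mol, a barrier's own median move is 2.9 kcal/mol: twice as much or more; these numbers leave aside how near the harmonic treatment comes to the truth.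

Worked on this pair: a move of 0.3 kcal/mol, within the allowance of 0.6 kcal/mol; and the order stands: the lower barrier is the cyanomethyl member's in electronic energy and in free energy.

How often such an estimate holds was counted on some computed cases of the class; for further cases it may hold less often.

Outside that comparison, on the same geometries, the more reliable ωB97M-V/def2-TZVP gives electronic barriers of 36.7 kcal/mol for the methoxymethyl member and 35.6 kcal/mol for the cyanomethyl member.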